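Acetyl member: `CC(=O)c1cccc[c:3]1-[c:4]1[n:2][o:7][c:1](=O)[o:5]1>>CC(=O)c1cccc[c:3]1[N:2]=[C:4]=[O:5].O=[C:1]=[O:7]`. Bromo member: `O=[c:1]1[o:7][n:2][c:4](-[c:3]2ccccc2Br)[o:5]1>>O=[C:1]=[O:7].Brc1cccc[c:3]1[N:2]=[C:4]=[O:5]`. Taken from left to right as drawn, the one reaction is a loss of carbon dioxide from a dioxazolone to an isocyanate (the Lossen type) and so is the other.

Same in both members: one molecule on the left-hand side, two on the right-hand side, and one set of labelled atoms. Left-hand side: a five-membered ring of C4, N2, O7, C1 and O5, with a carbonyl oxygen on C1 outside the ring, and C4 joined to C3 of a benzene ring. Right-hand side: carbon dioxide, made of C1, O7 and that carbonyl oxygen, and an aryl isocyanate in which C3 carries the chain N2, C4, O5.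

Bond changes, told once for both members: C3-N2 forms, a bond the left-hand side lacks. C3-C4 breaks, N2-O7 breaks and C1-O5 breaks, and the five-membered ring is gone. C4-O5 rises to a double bond. O7-C1 rises to a double bond.

The changed group: the acetyl member has an acetyl group where the bromo member has a bromine atom. In both members, on both sides, it stands on the ring carbon next to C3, which puts it next to an atom whose bonds change. That ring carbon is joined through C3 to C4 on the left-hand side and through C3 to N2 on the right-hand side.

The reaction energies compared are electronic ones, for the gas phase; two reaction energies within 1.0 kcal/mol of each other are too close to call; otherwise the more negative one is named as the lower; right-hand side less left-hand side, taken between the separate, relaxed molecules of the two sides: that is either member's reaction energy; the structures of reactants and products were optimised once, at B3LYP-D3(BJ)/def2-SVP, and both levels use them. At M06-2X/def2-TZVP the reaction energy of the acetyl member is -43.8 kcal/mol and that of the bromo member -44.9 kcal/mol: a difference of 1.1 kcal/mol, and the bromo member lies lower. For the reaction energy at ωB97M-V/def2-TZVP the calculation returns -41.6 kcal/mol for the acetyl member and -43.3 kcal/mol for the bromo member: the bromo member is lower in reaction energy by 1.7 kcal/mol. The difference, the bromo member's reaction energy less the acetyl member's, is itself a reaction energy: that of a formal exchange, the bromo member's reaction run forwards and the acetyl member's run backwards. As the level changes, the acetyl member's reaction energy shifts by +2.2 kcal/mol, the bromo member's by +1.6 kcal/mol; that takes the difference from -1.1 kcal/mol to -1.7 kcal/mol: a change of 0.6 kcal/mol. From 190 reactions of this class 269 pairs were formed and counted: the median shift of a reaction energy is 1.6 kcal/mol in size, the median change of a difference 0.1 kcal/mol; eight in ten differences change by 0.3 kcal/mol or less; of 112 pairs with a lower member at M06-2X/def2-TZVP, that member is still the lower at ωB97M-V/def2-TZVP in 106, the other one in none, and the call is too close in 6; that count includes this pair. On a further pair from this class, estimate the difference at ωB97M-V/def2-TZVP by the one at M06-2X/def2-TZVP; eight times out of ten the two lie within 0.3 kcal/mol; in 106 of the 112 ranked pairs the lower member stays the same; one reaction energy alone shifts by 1.6 kcal/mol in the median, at least double the 0.1 kcal/mol of a difference; the accuracy of either level is not what these counts test. This pair: a change of 0.6 kcal/mol in the difference, outside the 0.3 kcal/mol that covers eight pairs in ten; and the bromo member keeps the lower reaction energy from M06-2X/def2-TZVP to ωB97M-V/def2-TZVP.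

How often such an estimate holds was counted on some computed cases of the class; for further cases it may hold less often.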